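`C[N-:9][N+:3]#[C:2]C(F)(F)F.N#CC[CH:4]=[CH2:7]>>C[N:9]1[N:3]=[C:2](C(F)(F)F)[CH2:7][C@H:4]1CC#N`

`C[N-:9][N+:3]#[C:2]C(F)(F)F.C[CH:4]=[CH2:7]>>C[N:9]1[N:3]=[C:2](C(F)(F)F)[CH2:7][C@@H:4]1C`

One class holds both reactions shown: taken from left to right as drawn, either one is a 1,3-dipolar cycloaddition of a nitrile imine to an alkene.

Same in both: one nitrile imine, `C[N-:9][N+:3]#[C:2]C(F)(F)F`, its chain running N9, N3, C2, with a methyl group on N9 and the trifluoromethyl group on C2; formal minus on N9, formal plus on N3. Its partner on the left-hand side is an alkene whose double bond joins C4 to the methylene end C7. In the cyanomethyl member that alkene is `[CH2:7]=[CH:4]CC#N`, in the methyl member `[CH2:7]=[CH:4]C`. Each right-hand side holds one molecule: `C[N:9]1[N:3]=[C:2](C(F)(F)F)[CH2:7][C@H:4]1CC#N` for the cyanomethyl member, `C[C@H:4]1[CH2:7][C:2](C(F)(F)F)=[N:3][N:9]1C` for the methyl member, each with a ring of five atoms, N9, N3, C2, C7 and C4, and no formal charges. For both reactions two bonds are new: C2-C7 forms and N9-C4 forms. No atom pair comes apart, but two multiple bonds are gone as such: C2-N3, triple on the left, is a double bond on the right, and C7-C4 drops to a single bond. The one changed group sits on C4 on both sides: a methyl group in the methyl member, a cyanomethyl group in the cyanomethyl member. It stands directly on an atom whose bonds change, and on the right-hand side that atom is a ring atom bonded to N9 and C7. In the cyanomethyl member a methylene carbon separates C4 from the cyano group, which lies one atom further off.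

Either member's reaction energy is a difference between the separate, relaxed molecules of the two sides: right-hand side less left-hand side; the structures of reactants and products were optimised once, at B3LYP-D3(BJ)/def2-SVP, and both levels use them; the four reaction energies are electronic energies, computed for the gas phase; reaction energies are ranked with their signs, the more negative being the lower, and not ranked at 1.0 kcal/mol or less apart. Taken at B3LYP-D3(BJ)/def2-SVP, the reaction energy is -70.8 kcal/mol in the cyanomethyl member's case and -71.5 kcal/mol in the methyl member's; with a difference of 0.7 kcal/mol no lower member is named. The cyanomethyl member has a reaction energy of -62.9 kcal/mol at B3LYP-D3(BJ)/def2-TZVP, the methyl member one of -64.0 kcal/mol: the methyl member is lower in reaction energy by 1.1 kcal/mol. On paper, the methyl member's reaction forwards and the cyanomethyl member's backwards add up to an exchange, whose energy is the methyl member's reaction energy less the cyanomethyl member's. Putting B3LYP-D3(BJ)/def2-TZVP in place of B3LYP-D3(BJ)/def2-SVP shifts the cyanomethyl member's reaction energy by +7.9 kcal/mol and the methyl member's by +7.5 kcal/mol: the difference goes from -0.7 kcal/mol to -1.1 kcal/mol, a change of 0.4 kcal/mol. Within the class (149 counted pairs from 178 reactions), a reaction energy shifts by 6.9 kcal/mol in the median, a difference by 0.4 kcal/mol (sizes only); eight in ten differences change by 1.1 kcal/mol at most; ranking is possible at B3LYP-D3(BJ)/def2-SVP for 101 pairs: at B3LYP-D3(BJ)/def2-TZVP the ranking comes out the same in 89, opposite in 1, too close to call in 11; the pairs counted for the class include this pair. If a pair is a new one of this class, take the difference as it stands at B3LYP-D3(BJ)/def2-SVP and use that value at B3LYP-D3(BJ)/def2-TZVP: eight pairs out of ten stay within 1.1 kcal/mol; in 89 of the 101 ranked pairs the lower member stays the same; for a single reaction energy the median shift is 6.9 kcal/mol: at least twice a difference's 0.4 kcal/mol; agreement between the two settings is counted; the accuracy of either level is a separate matter. In this pair the difference changes by 0.4 kcal/mol, within the rule's 1.1 kcal/mol; and a ranking is possible at B3LYP-D3(BJ)/def2-TZVP (the methyl member lower) but not at B3LYP-D3(BJ)/def2-SVP.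

How often such an estimate holds was counted on some computed cases of the class; for further cases it may hold less often.

On the same geometries the more reliable ωB97M-V/def2-TZVP gives reaction energies of -74.5 kcal/mol for the cyanomethyl member and -75.7 kcal/mol for the methyl member.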